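Read off the drawing, `CC(C)(C)[C:6](/[CH:8]=[CH:4]\[CH:2]=[CH:5]\C)=[C:7]=O>>CC(C)(C)[C:6]1=[CH:8][CH:4]=[CH:2][C@H:5](C)[C:7]1=O`: a tert-butyl group sits on C6, right next to the ketene carbon C7, and a methyl group with one hydrogen sits on C5, at the far end of the chain. The reactant is an open-chain ketene carrying a diene. C6 is the outer ketene carbon, double-bonded to C7, and C7 holds the oxygen by a double bond. From C6 the chain runs through C8, C4 and C2 to C5, with double bonds at C8-C4 and C2-C5 and a single bond at C4-C2. Note to self on what happens: the chain end reaches back to the ketene, and the new bond C7-C5 forms. The double bonds shift round at the same step: C7-C6 drops to a single bond, C6-C8 rises to a double bond, C8-C4 drops to a single bond, C4-C2 rises to a double bond, and C2-C5 drops to a single bond. The product is a cyclic ketone with a new six-membered carbon ring. In it, C7 is the ketone carbon, and C5 is a ring stereocentre bearing the methyl group and its hydrogen.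

We have computed 33 reactions of this reaction's class ourselves and counted them into a card (a summary in numbers, counted over reactions of one class); as drawn, each of them is a six-electron ring closure of a dienylketene to a cyclohexa-2,4-dienone; these reactions all start from a dienylketene with an (E) methyl group on the diene's end carbon and a group on the ketene's outer carbon. The setting: electronic energy, ωB97M-V/def2-TZVP//B3LYP-D3(BJ)/def2-SVP, the gas phase; a barrier is measured from the minimum at the reactant end of the path. 8.9 kcal/mol is the card's median barrier, and 4.7 kcal/mol to 10.9 kcal/mol holds eight of ten of its barriers. As an estimate for a member left out, the median of the others has a mean absolute error of 1.6 kcal/mol; for 67% of the members it lies within two kcal/mol. Estimated from the other members alone, this reaction's barrier is 8.9 kcal/mol. This reaction's own calculation finds a barrier of 10.9 kcal/mol. That lies at the upper edge of the span of the card's middle eight tenths, within 0.1 kcal/mol of that end. Estimate and calculation lie 2.0 kcal/mol apart, the estimate too low; on the mean the card errs by 1.6 kcal/mol, so this miss is about as large. At the saddle point, C7-C5 measures 2.16 Å to 2.32 Å in eight of ten of the card's reactions, 2.23 Å by the card's estimate and 2.19 Å in the calculation.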